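Which bonds change when these two ketene molecules join, and what sits at the atoms that react?

Here is the reaction as drawn, and we begin with the groups on its reacting carbons: `C[C:2](C)=[C:3]=O.C[C:5](C)=[C:1]=O>>C[C:2]1(C)[C:3](=O)[C:5](C)(C)[C:1]1=O`. The step drawn here, read from left to right, is a [2+2] cycloaddition of two ketenes to a cyclobutane-1,3-dione. Both reactants are one and the same molecule, `CC(C)=C=O`, labelled in two ways. In one copy, C2 bears two methyl groups and a double bond to C3, and C3 bears a double bond to oxygen. In the other copy, C5 bears two methyl groups and a double bond to C1, and C1 bears a double bond to oxygen. No hydrogen stands on any of these four carbons. Two bonds form, C2-C1 and C3-C5, and each joins a methyl-bearing carbon of one molecule to the oxygen-bearing carbon of the other. C2-C3 drops to a single bond, and C5-C1 drops to a single bond. The product, `C[C:2]1(C)[C:3](=O)[C:5](C)(C)[C:1]1=O`, has a four-membered ring of C2, C3, C5 and C1, in which the carbonyl carbons C3 and C1 stand opposite each other.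

The geometries are those optimised in the gas phase, and a solvent model enters by single-point energies on them; one level serves throughout, B3LYP-D3(BJ)/def2-SVP, and the energies are electronic; a barrier is counted from the separated molecules. In the gas phase this step's barrier is 14.9 kcal/mol; in a conductor-like polarizable continuum model of toluene it is 12.2 kcal/mol; the shift with the change of medium is -2.7 kcal/mol. Among the steps counted for the class, 51 in all, the median of the shifts is -2.5 kcal/mol, and -3.5 kcal/mol to -1.7 kcal/mol is the span of eight in ten; this step belongs to those counted and lies within that span. When a further step of the class is taken up, its barrier in the gas phase less 2.5 kcal/mol stands for the one in the conductor-like model of toluene, in most cases within 1.0 kcal/mol, the span's greatest distance from the median; the margin is as wide as the shift scatters in the class and says nothing of a model's accuracy. For the step at hand, 14.9 kcal/mol less 2.5 kcal/mol gives 12.4 kcal/mol; the calculation in the conductor-like model of toluene gives 12.2 kcal/mol; the gap, 0.2 kcal/mol, lies inside the margin; the barrier in the gas phase, left as it is, lies 2.7 kcal/mol from the value computed in the conductor-like model of toluene.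

How often such an estimate holds was counted on some computed cases of the class; for further cases it may hold less often.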